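Start with the left side of `C/[N:8]=[C:1](\c1cccnc1)[N:5]=[N+:3]=[N-:6]>>C[n:8]1[c:1](-c2cccnc2)[n:5][n:3][n:6]1`. The carbon C1 carries three things: the pyridine ring, joined through one of its carbons; the nitrogen N8; and the azide chain, which begins at N5 and runs through N3 to the end nitrogen N6. A methyl group sits on N8. No group sits on N5, N3 or N6. The pyridine ring takes part in none of the bonds that change.

As drawn, from left to right, this step is an azide-tetrazole ring closure.

Reading across the arrow, N8 ends up bonded to N6, and that is the one new bond. The bonds C1-N5, N8-C1, N5-N3 and N3-N6 stay as connections, and their drawn orders are rewritten. The drawn product holds a ring of five atoms, one carbon and four nitrogens, with the methyl group and the pyridine ring on neighbouring ring atoms. Nothing leaves the molecule: every atom on the left is still there on the right.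

How high is the saddle point on the way to that ring? Does the figure stay put when one kind of energy is swapped for another? And where does the step end up?

For the height, one convention comes first: barriers are counted from the reactant at its lowest located minimum; unless something else is named they are given in electronic energy, in the gas phase, at ωB97M-V/def2-TZVP//B3LYP-D3(BJ)/def2-SVP. The calculation assigns the step a barrier in electronic energy above the reactant at its lowest located minimum at ωB97M-V/def2-TZVP//B3LYP-D3(BJ)/def2-SVP in the gas phase that comes to 13.8 kcal/mol. Zero-point energy is the first term to bring in, and with it the step shows a barrier in electronic energy with zero-point energy above the reactant at its lowest located minimum at ωB97M-V/def2-TZVP//B3LYP-D3(BJ)/def2-SVP in the gas phase that comes to 13.3 kcal/mol. Enthalpy is the next stop, where the step has a barrier in enthalpy above the reactant at its lowest located minimum at ωB97M-V/def2-TZVP//B3LYP-D3(BJ)/def2-SVP in the gas phase that comes to 12.8 kcal/mol. Free energy comes after that, and here the step carries a barrier in free energy (harmonic, 1 atm) above the reactant at its lowest located minimum at ωB97M-V/def2-TZVP//B3LYP-D3(BJ)/def2-SVP in the gas phase that comes to 14.0 kcal/mol. The low modes can be handled another way, and then the step carries a barrier in free energy (low modes after Grimme, 1 atm) above the reactant at its lowest located minimum at ωB97M-V/def2-TZVP//B3LYP-D3(BJ)/def2-SVP in the gas phase that comes to 13.9 kcal/mol.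

The standard state of a free energy is the reference condition at which every species is taken to stand, and for dissolved species that condition is a fixed concentration. Changing the standard state, the harmonic treatment yields a barrier in free energy (harmonic, 1 M) above the reactant at its lowest located minimum at ωB97M-V/def2-TZVP//B3LYP-D3(BJ)/def2-SVP in the gas phase that comes to 14.0 kcal/mol. With the low modes handled the other way, the same change yields a barrier in free energy (low modes after Grimme, 1 M) above the reactant at its lowest located minimum at ωB97M-V/def2-TZVP//B3LYP-D3(BJ)/def2-SVP in the gas phase that comes to 13.9 kcal/mol.

That leaves where the step leads. The step has a reaction energy of -18.0 kcal/mol in electronic energy between the minima at the two ends of the path at B3LYP-D3(BJ)/def2-SVP in the gas phase. It also has a reaction energy of -23.3 kcal/mol in electronic energy between the minima at the two ends of the path at ωB97M-V/def2-TZVP//B3LYP-D3(BJ)/def2-SVP in the gas phase.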